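In `CC(=O)c1ccc([C:4](=[S:9])[O:6][c:5]2ccccc2)cc1>>CC(=O)c1ccc([C:4]([S:9][c:5]2ccccc2)=[O:6])cc1`, the bonds to track are C5-S9, which forms, and C5-O6, which breaks. The step drawn here, read from left to right, is a 1,3 shift of an aryl group from oxygen to sulfur in O-aryl thiono compounds.

Notes to self on what is attached to what. C5 is a ring carbon of the phenyl group, and that ring carries nothing else. O6 links C5 to C4. C4 holds S9 through a double bond and also carries the second ring, which has an acetyl group opposite C4. O6 and S9 both sit on C4, so C5 travels between two atoms on one and the same carbon. That carbon changes its bonding as well: in the product, O6-C4 rises to a double bond and C4-S9 drops to a single bond. The acetyl group takes no part in the drawn change.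

Open questions. How stretched is C5-O6 at the saddle point, and how close is S9 to C5 there? How far has each of the two bonds come, and does one of them run ahead? Where does the saddle point lie between the two ends? Where does the charge go while C5 is in transit? And how high is the whole thing?

Geometry to start with. The reference lengths are a C5-O6 distance of 1.39 Å at the reactant end of the path and a C5-S9 distance of 1.78 Å at the product end of the path. The saddle point shows lengths of 2.29 Å for C5-S9 and 1.88 Å for C5-O6 at the transition state.

For progress I need bond orders. The charges are IAO charges and the bond orders are of Wiberg's kind, in the IAO basis, at B3LYP-D3(BJ)/def2-SVP. C5-S9 has made 52% of its change in bond order at the transition state, and C5-O6 has made 56% of its change in bond order. C5-O6 and C5-S9 are about equally far along at the transition state. The saddle point is central, and along the path the bonds change in one stage. The pair around C4 deserves a line too: the saddle point has O6-C4 with a bond order of 1.45 at the transition state and C4-S9 with a bond order of 1.35.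

Now the charge, atom by atom, each one beside its starting value. At the oxygen end there is -0.28 e on O6 at the reactant end of the path, then -0.36 e on O6 at the transition state. At the sulfur end there is -0.14 e on S9 at the reactant end of the path, then -0.04 e on S9 at the transition state. The carbon in transit starts with 0.19 e on C5 at the reactant end of the path and stands at 0.16 e on C5 at the transition state.

Last come the energies. What follows is electronic energy at ωB97M-V/def2-TZVP on geometries from B3LYP-D3(BJ)/def2-SVP in the gas phase, with each barrier counted from the minimum at the reactant end of the path, wherever nothing else is named. Reaching this saddle point takes a 43.7 kcal/mol barrier in electronic energy above the minimum at the reactant end of the path at ωB97M-V/def2-TZVP//B3LYP-D3(BJ)/def2-SVP in the gas phase. The step ends with a reaction energy of -10.8 kcal/mol in electronic energy between the minima at the two ends of the path at ωB97M-V/def2-TZVP//B3LYP-D3(BJ)/def2-SVP in the gas phase.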